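Note to self on one step: `Clc1ccccc1/[CH:9]=[CH:8]\[CH2:5][O:3][C:2]#[N:6]>>Clc1ccccc1[C@H:9]([N:6]=[C:2]=[O:3])[CH:8]=[CH2:5]`.

The forecaster pictured one concerted shift through a six-membered ring as soon as it saw these structures. As drawn, from left to right, this step is a [3,3]-sigmatropic rearrangement of an allylic cyanate or thiocyanate to an isocyanate or isothiocyanate.

Reading the drawing slowly, since I will want this later. On the left, C5 carries O3, O3 carries C2, and C2 is triply bonded to N6. The chain continues from C5 to C8 to C9, with a double bond between C8 and C9, and C9 bears an aryl ring with a chlorine next to the point of attachment. On the right, N6 sits on C9, C2 stands between N6 and O3, and the double bond joins C5 and C8. N6-C9 forms and O3-C5 breaks. Around the same ring, C8-C9 drops to a single bond and C5-C8 rises to a double bond. C2-O3 rises to a double bond and N6-C2 drops to a double bond.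

Now the forecaster's route to its numbers. The forecaster reasoned that the isocyanate would be strongly stabilised relative to the cyanate. It reasoned that this should keep the barrier down. The forecaster expected the aryl ring on C9 to lower the barrier slightly through conjugation with the alkene. The forecaster thought that O3-C5 would be weak and polarised enough to stretch considerably. N6-C9 should still be long and only partly formed at the transition state. The forecaster concluded that an exothermic step should have an early transition state. From all this the forecaster guessed a figure for the barrier and one for each of the two distances.

Over to the calculation, starting with the conventions. The level is ωB97M-V/def2-TZVP//B3LYP-D3(BJ)/def2-SVP in the gas phase, the energies are given in electronic energy and a barrier is counted from the reactant at its lowest located minimum, unless something else is named.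

Take the two ends of the path first: the calculation arrives at a reaction energy that comes to -24.5 kcal/mol between the reactant and the product, each at its lowest located minimum, in electronic energy at ωB97M-V/def2-TZVP//B3LYP-D3(BJ)/def2-SVP in the gas phase.

How high is the climb between them? On the geometries optimised at B3LYP-D3(BJ)/def2-SVP, the saddle point's and those of the minima on both sides, the barrier in electronic energy above the reactant at its lowest located minimum in the gas phase comes to 17.8 kcal/mol at B3LYP-D3(BJ)/def2-SVP, 20.2 kcal/mol at B3LYP/6-31G(d), 25.5 kcal/mol at M06-2X/6-311+G(d,p), 25.4 kcal/mol at ωB97X-D/def2-SVP and 23.3 kcal/mol at ωB97M-V/def2-TZVP. The blind forecast of 22.0 kcal/mol for the barrier in electronic energy above the reactant at its lowest located minimum at ωB97M-V/def2-TZVP//B3LYP-D3(BJ)/def2-SVP in the gas phase turned out 1.3 kcal/mol too low, which counts as a hit.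

One side check on the medium belongs here. Going from the gas phase to the SMD (solvation model based on density) continuum model of acetonitrile at B3LYP-D3(BJ)/def2-SVP, in electronic energy, lowers the barrier, counted from the reactant at its lowest located minimum, by 1.2 kcal/mol. Going from the gas phase to the SMD (solvation model based on density) continuum model of toluene at B3LYP-D3(BJ)/def2-SVP, in electronic energy, moves the barrier, counted from the reactant at its lowest located minimum, by 0.8 kcal/mol: the two values count as about the same.

Next the geometry, beginning with the bond that breaks. The reactant has O3-C5 at 1.47 Å at the reactant end of the path. The optimised saddle point has O3-C5 at 2.13 Å at the transition state. The forecast of 2.05 Å for O3-C5 turned out 0.08 Å too short, which counts as a hit.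

Then the bond that forms, with its final value as reference: the path ends with N6-C9 at 1.45 Å at the product end of the path. At the saddle point the structure shows N6-C9 at 2.50 Å at the transition state. The forecast of 2.25 Å for N6-C9 turned out 0.25 Å too short.

How far have the bonds come at that point? By bond order is meant the Wiberg bond order in the IAO basis, by charge the IAO charge, at B3LYP-D3(BJ)/def2-SVP. The two drawn bonds stand at an N6-C9 bond order of 0.17 at the transition state and an O3-C5 bond order of 0.29. On the allyl side of the ring there is a C5-C8 bond order of 1.45 and a C8-C9 bond order of 1.49. Around C2 the saddle point has a C2-O3 bond order of 1.55 and an N6-C2 bond order of 2.35.

Charges are worth a line, each atom beside its own starting value. O3 goes from a charge of -0.29 e on O3 at the reactant end of the path to a charge of -0.39 e on O3 at the transition state. N6 goes from a charge of -0.33 e on N6 at the reactant end of the path to a charge of -0.44 e on N6 at the transition state.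

Now the progress figures, bond by bond. N6-C9 has covered 17% of the way to its product bond order. O3-C5 has covered 67% of the way to its product bond order. O3-C5 is further along than N6-C9 at the transition state, with a synchronicity of 0.41 at the transition state. Along the path the bonds change in one stage. The two forming and breaking bonds have made 42% of their change in bond order on average at the transition state.

The place of the saddle point along the path: the blind forecast that the transition state would be early does not hold: this is a central transition state.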